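`C=CC[N+:9](=[CH2:8])[O-:4].CC/[CH:7]=[CH:2]/C=O>>C=CC[N:9]1[CH2:8][C@H:2](C=O)[C@@H:7](CC)[O:4]1`

`c1ccc([N+:9](=[CH2:8])[O-:4])cc1.CC/[CH:7]=[CH:2]/C=O>>CC[C@H:7]1[O:4][N:9](c2ccccc2)[CH2:8][C@@H:2]1C=O`

Taken from left to right as drawn, the one reaction is a 1,3-dipolar cycloaddition of a nitrone to an alkene and so is the other.

The alkene partner is the same in the allyl member and the phenyl member, and so are the reacting atoms of the nitrone. On the alkene, C2 carries a formyl group and C7 an ethyl group, with the double bond between C2 and C7. On the nitrone, C8 is a methylene end, double-bonded to N9; N9 has a positive formal charge and carries O4, which has a negative one. Each left-hand side holds two separate molecules, and each right-hand side holds one. That product has a five-membered ring, running N9, C8, C2, C7, O4 and back to N9, with one nitrogen, one oxygen and three carbons, and the formal charges are gone. The right-hand side has two bonds that the left-hand side lacks: C8-C2 forms and O4-C7 forms. C8-N9 drops to a single bond, and C2-C7 drops to a single bond. No drawn bond is lost outright. The one changed group is the substituent on N9: an allyl group in the allyl member, joined through its methylene carbon, and a phenyl group in the phenyl member, joined through a ring carbon. It stands on N9 itself, an atom whose bonds change, on both sides of each reaction; C8 and O4 are next to that position, and in the ring C2 and C7 are further off.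

Two reaction energies within 1.0 kcal/mol of each other are too close to call; otherwise the more negative one is named as the lower; right-hand side less left-hand side, taken between the separate, relaxed molecules of the two sides: that is either member's reaction energy; the level B3LYP-D3(BJ)/def2-SVP and electronic energy are common to the four reaction energies; structures are not part of the comparison: reactants and products are the gas-phase ones in both media.

The reaction energies in the gas phase are -28.0 kcal/mol (the allyl member) and -32.9 kcal/mol (the phenyl member); the two differ by 4.9 kcal/mol, with the phenyl member the lower.

Taken in a conductor-like polarizable continuum model of acetonitrile, the reaction energy is -23.5 kcal/mol in the allyl member's case and -29.1 kcal/mol in the phenyl member's; the difference comes to 5.6 kcal/mol, and the lower value belongs to the phenyl member.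

The difference, the phenyl member's reaction energy less the allyl member's, is itself a reaction energy: that of a formal exchange, the phenyl member's reaction run forwards and the allyl member's run backwards.

On going from the gas phase to the conductor-like model of acetonitrile the reaction energy of the allyl member shifts by +4.5 kcal/mol, the one of the phenyl member by +3.8 kcal/mol; that takes the difference from -4.9 kcal/mol to -5.6 kcal/mol: a change of 0.7 kcal/mol.

The count for this class covers 286 pairs built from 353 reactions: this change of medium shifts a reaction energy by 3.9 kcal/mol and the difference within a pair by 0.7 kcal/mol, median sizes; in eight pairs out of ten the difference changes by at most 1.4 kcal/mol; ranking is possible in the gas phase for 195 pairs: in the conductor-like model of acetonitrile the ranking comes out the same in 161, opposite in none, too close to call in 34; that count includes this pair.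

On a further pair from this class, estimate the difference in the conductor-like model of acetonitrile by the one in the gas phase; eight times out of ten the two lie within 1.4 kcal/mol; the ranking is kept in 161 of 195 ranked pairs; for a single reaction energy the median shift is 3.9 kcal/mol, two times the difference's 0.7 kcal/mol or more; the 1.4 kcal/mol reflects how the differences scatter, not how accurate the continuum model is.

This pair's own difference changes by 0.7 kcal/mol between the two settings, within the rule's 1.4 kcal/mol; and the phenyl member keeps the lower reaction energy from the gas phase to the conductor-like model of acetonitrile.

How often such an estimate holds was counted on some computed cases of the class; for further cases it may hold less often.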